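How far off was a forecast made from the drawing alone for this thiopyran ring opening, and what does the calculation give in its place?

Let us take it patiently, and start with what the forecaster could see. It had the structures, the bonds that change, the level, the medium and what was asked. It saw no number from the calculation. The step as it saw it is `c1ccc([C:2]2=[CH:5][CH2:4][S:3][CH:1]=[CH:9]2)cc1>>c1ccc(/[C:2](=[CH:9]/[CH:1]=[S:3])[CH:5]=[CH2:4])cc1`. As drawn, from left to right, this step is a six-electron ring opening of a 2H-thiopyran, in which the bond from sulfur to the saturated ring carbon breaks, to an open-chain thiocarbonyl compound with a cis middle double bond.

Walk round the ring on the left, which has six atoms, one of them sulfur. C2 carries the phenyl group and is double-bonded to C5. C5 is joined to the saturated carbon C4, C4 is joined to S3, and S3 is joined to C1. C1 is double-bonded to C9, and C9 is joined back to C2. Now read the chain on the right. S3 is doubly bonded to C1, C1 is singly bonded to C9, and C9 is doubly bonded to C2. C2 still bears the phenyl group and also holds C5, which is doubly bonded to the chain end C4. So S3-C4 breaks. Comparing the two drawings, S3-C1, C4-C5 and C2-C9 each rise to a double bond, while C5-C2 and C9-C1 each drop to a single bond.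

From here on the reasoning is the forecaster's. The forecaster reasoned that a carbon-sulfur double bond was a poor sink for pi electrons compared with a carbon-carbon double bond, which is mistaken as worded: a thiocarbonyl group is the better pi acceptor, though its pi bond is weaker. A chain carrying a thiocarbonyl group should therefore cost energy to reach from a ring whose pi bonds were all between carbons. It thought the product would give up the conjugation of the sulfur lone pair with the neighbouring double bond of the ring. The forecaster judged that the phenyl group on C2 would help the open chain only slightly. The forecaster expected the opening to be clearly uphill, with a late transition state that looked more like the open chain than like the ring.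

A late transition state should have S3-C4 stretched considerably beyond its resting length. The forecaster reasoned that sulfur bonds were long and soft, and that the critical separation should reflect this. The barrier should reflect the cost of making the thiocarbonyl group plus the intrinsic cost of twisting the chain end, which the forecaster mistakenly took to turn out of conjugation during the opening, when the saturated C4 in fact turns into it. The forecaster thought the phenyl group would lower the barrier only slightly. From these costs the forecaster inferred one figure for the barrier and one for the stretched bond.

Now to the calculation. The path has a single stage. The saddle point between ring and chain has a single imaginary frequency of 217i cm-1. For the breaking bond, the optimised structures have S3-C4 at 1.83 Å at the reactant end of the path and S3-C4 at 2.63 Å at the transition state. The forecast of 2.45 Å for S3-C4 is 0.18 Å shorter than the calculated value.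

Next comes the height of the path. What follows is electronic energy at ωB97M-V/def2-TZVP on geometries from B3LYP-D3(BJ)/def2-SVP in the gas phase, with each barrier counted from the minimum at the reactant end of the path, wherever nothing else is named. The climb comes out as a 31.9 kcal/mol barrier at ωB97M-V/def2-TZVP//B3LYP-D3(BJ)/def2-SVP in the gas phase, in electronic energy, above the minimum at the reactant end of the path. The blind forecast of 28.0 kcal/mol for the barrier in electronic energy above the minimum at the reactant end of the path at ωB97M-V/def2-TZVP//B3LYP-D3(BJ)/def2-SVP in the gas phase lies 3.9 kcal/mol under the calculated value. The step as a whole carries a reaction energy of 27.8 kcal/mol at ωB97M-V/def2-TZVP//B3LYP-D3(BJ)/def2-SVP in the gas phase, in electronic energy, between the minima at the two ends of the path.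

What remains is the look of the saddle point, and for that we need its charges and bond orders: the charges are IAO charges and the bond orders are of Wiberg's kind, in the IAO basis, at B3LYP-D3(BJ)/def2-SVP. Begin with the two atoms of the breaking bond. The sulfur end has a charge of 0.18 e on S3 at the reactant end of the path and a charge of -0.04 e on S3 at the transition state. The carbon end has a charge of -0.31 e on C4 at the reactant end of the path and a charge of -0.21 e on C4 at the transition state. Turn then to the bonds themselves. The calculation assigns the breaking bond a bond order of 0.29 for S3-C4, and S3-C4 has covered 78% of the way to its product bond order. The saddle point also shows a bond order of 1.59 for S3-C1, a bond order of 1.61 for C4-C5 and a bond order of 1.42 for C2-C9. Beside them stand a bond order of 1.26 for C5-C2 and a bond order of 1.35 for C9-C1. The blind forecast that the transition state would be late holds: the transition state is late.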